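`C=C/[CH:3]=[N+:2](/C)[O-:6].FC(F)[C:9]#[CH:5]>>C=C[C@H:3]1[N:2](C)[O:6][CH:5]=[C:9]1C(F)F`

`C/[CH:3]=[N+:2](/C)[O-:6].FC(F)[C:9]#[CH:5]>>C[C@H:3]1[N:2](C)[O:6][CH:5]=[C:9]1C(F)F`

Taken from left to right as drawn, the one reaction is a 1,3-dipolar cycloaddition of a nitrone to an alkyne and so is the other.

Common to the vinyl member and the methyl member is the alkyne on the left-hand side, with its triple bond between C9 and C5 and a difluoromethyl group on C9, and common too is the nitrone core beside it: a double bond between C3 and N2, a methyl group on N2, and O6 bound to N2, with a formal positive charge on N2 and a formal negative charge on O6. The right-hand side of each reaction is one molecule, a five-membered ring made up of C3, N2, O6, C5 and C9. Two bonds form: C3-C9 and O6-C5 stand on the right-hand side and have no counterpart on the left. No bond between two atoms is lost outright. C3-N2 drops to a single bond, the triple bond C9-C5 is drawn as a double bond in the ring, and the formal charges on N2 and O6 are gone. The one group that is changed stands on C3: a vinyl group in the vinyl member, a methyl group in the methyl member. On each side it sits directly on C3, an atom whose bonds change, and on the right-hand side that carbon is a ring atom bonded to C9 and N2.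

Reactants and products keep the structures optimised at B3LYP-D3(BJ)/def2-SVP, at whichever level their energy is computed; either member's reaction energy is a difference between the separate, relaxed molecules of the two sides: right-hand side less left-hand side; two reaction energies within 1.0 kcal/mol of each other are too close to call; otherwise the more negative one is named as the lower; what is compared throughout is the electronic reaction energy in the gas phase.

At B3LYP-D3(BJ)/def2-SVP the vinyl member shows a reaction energy of -49.0 kcal/mol, the methyl member one of -55.4 kcal/mol: a difference of 6.4 kcal/mol, and the methyl member lies lower.

At B3LYP-D3(BJ)/def2-TZVP the reaction energy of the vinyl member is -41.2 kcal/mol and that of the methyl member -47.2 kcal/mol; the two differ by 6.0 kcal/mol, with the methyl member the lower.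

Subtracting the vinyl member's reaction energy from the methyl member's gives the energy of a formal exchange: the methyl member's reaction forwards, the vinyl member's backwards.

The shifts from B3LYP-D3(BJ)/def2-SVP to B3LYP-D3(BJ)/def2-TZVP are +7.8 kcal/mol (the vinyl member) and +8.2 kcal/mol (the methyl member): the difference goes from -6.4 kcal/mol to -6.0 kcal/mol, a change of 0.4 kcal/mol.

For 301 pairs from 307 reactions of the class, by size, reaction energies shift by 7.6 kcal/mol in the median and differences change by 0.6 kcal/mol; eight in ten differences change by no more than 1.0 kcal/mol; a lower member is named at B3LYP-D3(BJ)/def2-SVP in 193 pairs; at B3LYP-D3(BJ)/def2-TZVP that member stays lower in 177, gives way in none, and the call is too close in 16; this pair was itself counted.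

For a pair of the class that was not counted, estimate the difference at B3LYP-D3(BJ)/def2-TZVP by the one at B3LYP-D3(BJ)/def2-SVP; eight times out of ten the two lie within 1.0 kcal/mol; the ranking is kept in 177 of 193 ranked pairs; single reaction energies are shifted at least twice as much, 7.6 kcal/mol against 0.6 kcal/mol in the median; agreement between the two settings is counted; the accuracy of either level is a separate matter.

The rule, applied to this pair, misses by 0.4 kcal/mol, within the 1.0 kcal/mol allowed; at B3LYP-D3(BJ)/def2-SVP as at B3LYP-D3(BJ)/def2-TZVP, the lower reaction energy belongs to the methyl member.

How often such an estimate holds was counted on some computed cases of the class; for further cases it may hold less often.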